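Problem. Take the rearrangement `C#[C:7][C:9](C)(O)[N:1]=[C:8]=O>>C#[C:7][C:8](=O)/[N:1]=[C:9](\C)O`, in which the ethynyl group changes its point of attachment. How high is the barrier, and where does the transition state stand between the reactant and the product? The level is B3LYP-D3/TZVP in the gas phase and the energies are given in electronic energy, unless something else is named; a barrier is counted from the reactant as the data set optimised it on its own. The energies are the RGD1 data set's own, at B3LYP-D3/TZVP; the set assigned the saddle point to this reaction with a trained classifier and reports no path followed from it at a DFT level; bond orders and charges are ours, at B3LYP-D3(BJ)/def2-SVP on the data set's geometries.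

Solution. I read the reactant `C#[C:7][C:9](C)(O)[N:1]=[C:8]=O` off the drawing. C9 is a carbon with four single bonds: to the methyl group, to the hydroxyl group, to the alkyne carbon C7 and to N1. N1 is the nitrogen of the isocyanate group, and C8 is the carbon of that group, doubly bonded to N1 on one side and to oxygen on the other. In the product `C#[C:7][C:8](=O)/[N:1]=[C:9](\C)O`, C7 is attached to C8, which keeps its carbonyl oxygen. N1 is now doubly bonded to C9, which still holds the methyl and hydroxyl groups.

Comparing the two drawings gives the bond list. C8-C7 forms. C9-C7 breaks. C9-N1 rises to a double bond. C8-N1 drops to a single bond. The terminal triple bond and both oxygen atoms stay where they are.

What ring do the reacting atoms make? C7, C9, N1 and C8 are the only atoms involved, and C7 is tied to both C9 and C8 at the saddle point, so the ring has four atoms.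

How does C7 sit between its two carbons at the saddle point? The calculation gives 1.83 Å for C8-C7 and 1.95 Å for C9-C7 at the transition state. A note for myself on terms: by bond order is meant the Wiberg bond order in the IAO basis, by charge the IAO charge, at B3LYP-D3(BJ)/def2-SVP on the data set's geometries. For the two bonds to C7 the calculation gives C8-C7 with a bond order of 0.50 at the transition state and C9-C7 with a bond order of 0.41. And the two bonds to nitrogen? There it gives C9-N1 with a bond order of 1.09 and C8-N1 with a bond order of 1.48.

How far has each bond to C7 come? In shares of the change, C8-C7 has made 49% of its change in bond order, and C9-C7 has made 60% of its change in bond order. What does that make of the position of the transition state? By the calculation, on average the two forming and breaking bonds stand at 54% of their change in bond order, and the saddle point is central.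

How high is the climb? The calculation gives a 53.0 kcal/mol barrier in electronic energy at B3LYP-D3/TZVP in the gas phase (above the reactant as the data set optimised it on its own). What about the two sides against each other? It gives a reaction energy of 2.5 kcal/mol in electronic energy at B3LYP-D3/TZVP in the gas phase (between the molecules of the two sides, each as the data set optimised it on its own). For the way back it gives a 50.6 kcal/mol reverse barrier in electronic energy at B3LYP-D3/TZVP in the gas phase (above the product as the data set optimised it on its own).

Answer: a barrier of 53.0 kcal/mol in electronic energy at B3LYP-D3/TZVP in the gas phase (above the reactant as the data set optimised it on its own); a central transition state.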